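`N#Cc1ccc([N:8]=[N+:6]=[N-:9])cc1.C/[CH:2]=[CH:4]\OC(F)(F)F`

I start with the ring of five atoms in which the bonds change: N8, N6, N9, C4 and C2. The step as drawn is `N#Cc1ccc([N:8]=[N+:6]=[N-:9])cc1.C/[CH:2]=[CH:4]\OC(F)(F)F>>C[C@@H:2]1[N:8](c2ccc(C#N)cc2)[N:6]=[N:9][C@@H:4]1OC(F)(F)F`. As drawn, from left to right, this step is a 1,3-dipolar cycloaddition of an azide to an alkene. I read the structures now. N8 carries the benzene ring, and the cyano group stands para to it on that ring. N9 is the terminal nitrogen of the azide. C2 carries the methyl group. C4 carries the oxygen of the trifluoromethoxy group. Two bonds form: N8-C2 and N9-C4. C2-C4 drops to a single bond. N8-N6 drops to a single bond. That is the change I have to pay for at one saddle point.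

Three questions are open. How high is the barrier? From which starting point do I count it? What becomes of the number at another level of theory?

I fix the convention before I touch an energy: here the level is ωB97M-V/def2-TZVP//B3LYP-D3(BJ)/def2-SVP in the gas phase, energies are told in electronic energy and a barrier is measured from the separated molecules, save where something else is named. In the calculation the climb comes out as a 22.0 kcal/mol barrier at ωB97M-V/def2-TZVP//B3LYP-D3(BJ)/def2-SVP in the gas phase, in electronic energy, above the separated molecules.

That settles one starting point, and I move to the other. The reactant end of the path is a minimum of its own, the complex of the two partners. Counted from it, the same saddle point carries a 27.9 kcal/mol barrier at ωB97M-V/def2-TZVP//B3LYP-D3(BJ)/def2-SVP in the gas phase, in electronic energy, above the complex of the two partners. How far apart do the two zeros lie on the level of the geometries? Counted from the complex of the two partners the barrier in electronic energy at B3LYP-D3(BJ)/def2-SVP in the gas phase is 8.2 kcal/mol higher than counted from the separated molecules. The depth of the complex is no sharp number here: in a double-zeta basis close partners borrow each other's basis functions, and that lowers both the complex and the transition state by a few kcal/mol against the separated molecules.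

Now the level of theory. I hold the structures still and change only the method that prices them. One set of structures, the saddle point and the minima on both sides as optimised at B3LYP-D3(BJ)/def2-SVP, gives a barrier in electronic energy above the separated molecules in the gas phase of 15.6 kcal/mol at B3LYP-D3(BJ)/def2-SVP, 19.1 kcal/mol at M06-2X/6-31G(d), 20.9 kcal/mol at ωB97X-D/6-311+G(d,p), 24.1 kcal/mol at ωB97X-D/def2-TZVP and 22.0 kcal/mol at ωB97M-V/def2-TZVP. Next I take the shifts against the level of the geometries, one at a time. Set against B3LYP-D3(BJ)/def2-SVP, M06-2X/6-31G(d)//B3LYP-D3(BJ)/def2-SVP raises the barrier, counted from the separated molecules, by 3.5 kcal/mol; both barriers are in electronic energy in the gas phase. Set against B3LYP-D3(BJ)/def2-SVP, ωB97X-D/6-311+G(d,p)//B3LYP-D3(BJ)/def2-SVP raises the barrier, counted from the separated molecules, by 5.3 kcal/mol; both barriers are in electronic energy in the gas phase. Set against B3LYP-D3(BJ)/def2-SVP, ωB97X-D/def2-TZVP//B3LYP-D3(BJ)/def2-SVP raises the barrier, counted from the separated molecules, by 8.5 kcal/mol; both barriers are in electronic energy in the gas phase.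

I still have to see where the step leads. The path has a reaction energy of -18.2 kcal/mol at B3LYP-D3(BJ)/def2-SVP in the gas phase, in electronic energy, between the minima at the two ends of the path. The step shows a reaction energy of -23.6 kcal/mol at ωB97M-V/def2-TZVP//B3LYP-D3(BJ)/def2-SVP in the gas phase, in electronic energy, between the minima at the two ends of the path.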